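What sits at the reacting atoms as drawn? In `FC(F)(F)[C:8]#[N+:6][S-:9].C1CC[C:2](=[O:7])C1>>FC(F)(F)[C:8]1=[N:6][S:9][O:7][C:2]12CCCC2` a trifluoromethyl group stands on C8, and two ring methylene groups of a five-membered carbocycle flank C2.

As drawn, from left to right, this step is a 1,3-dipolar cycloaddition of a nitrile sulfide to a carbonyl group. This way round is one of two ways in which these two partners could add; calculation alone does not settle which way such partners take in an experiment.

What does each molecule bring? The nitrile sulfide `FC(F)(F)[C:8]#[N+:6][S-:9]` offers the chain C8, N6, S9: C8 is triply bonded to N6, which carries a formal positive charge, and N6 is singly bonded to S9, which carries a formal negative charge. The ketone `[O:7]=[C:2]1CCCC1` is cyclopentanone, and it offers its carbonyl group, C2 double bonded to O7.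

Which bonds change? Two bonds form. C8-C2 is a new bond between the nitrile carbon and the carbonyl carbon, and S9-O7 is a new bond between the sulfur end and the carbonyl oxygen. C8-N6 drops to a double bond, and C2-O7 drops to a single bond.

What is new in the product? `FC(F)(F)[C:8]1=[N:6][S:9][O:7][C:2]12CCCC2` has a five-membered ring of C2, C8, N6, S9 and O7, joined at C2 to the carbocycle as a spiro centre. C2 now bears O7 and C8 beside its two methylene groups, and N6 and S9 carry no formal charge.

Both barriers start from the separated molecules; B3LYP-D3(BJ)/def2-SVP is the level of geometries, harmonic frequencies and energies alike; the gases are ideal, 1 atm each, 298.15 K; in this class two molecules meet at the saddle point. The Gibbs free energy of activation is the electronic barrier plus the changes in zero-point energy and thermal enthalpy, plus the entropy term, which is minus the temperature times the change in entropy. This step's correction, +14.8 kcal/mol, is the barrier in free energy, 29.4 kcal/mol, less the electronic barrier, 14.6 kcal/mol. At the saddle point the two partners travel and tumble as one body; the free motion that is lost shows in the entropy term, +14.2 kcal/mol by itself.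

With 52 of the class's steps counted the median correction is +13.8 kcal/mol; four in five range from +12.3 kcal/mol to +15.1 kcal/mol; the step told here lies inside that range. With 13.8 kcal/mol added, the electronic barrier met the barrier in free energy within 1.5 kcal/mol in at least four of five counted steps; the same serves for a further step of the class. For this step the sum is 28.4 kcal/mol, the computed barrier 29.4 kcal/mol: a gap of 1.0 kcal/mol, inside the margin.

How often such an estimate holds was counted on some computed cases of the class; for further cases it may hold less often.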